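`CC/[N:9]=[CH:8]/[N:2](C)[C:4](C)=O>>CC[N:9](/[CH:8]=[N:2]/C)[C:4](C)=O`

`CC/[N:9]=[C:8](\COC(C)=O)[N:2](C)[C:4](C)=O>>CC[N:9](/[C:8](COC(C)=O)=[N:2]/C)[C:4](C)=O`

As drawn, from left to right, either reaction is a 1,3-shift of an acyl group between the two nitrogens of an amidine.

The single change between the two structures: C8 bears a hydrogen in the hydrogen member and an acetoxymethyl group in the acetoxymethyl member. Everything else is the same in the two reactants. Each reactant is an amidine with C8 as its central carbon: N9 is doubly bonded to C8 and carries an ethyl group, while N2 is singly bonded to C8 and carries a methyl group and an acetyl group, whose carbonyl carbon is C4. In both reactions the new bond C4-N9 forms and C4-N2 breaks. In the same step N2-C8 rises to a double bond and C8-N9 drops to a single bond. The acetoxymethyl group is attached through its methylene carbon, which also holds the oxygen of an acetate ester. The varied group sits on C8, an atom bonded to both N2 and N9 and an end of neither C4-N9 nor C4-N2. Each product is an isomer of its reactant and again an amidine: the acetyl group sits on N9 beside the ethyl group, and N2, with its methyl group, is the doubly bonded nitrogen.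

The level B3LYP-D3(BJ)/def2-SVP and the gas phase apply to every barrier here; one set of geometries, from B3LYP-D3(BJ)/def2-SVP, serves both kinds of energy, and the harmonic frequencies come from there too; for either member a barrier is the height above the reactant at its lowest located minimum; at 1.0 kcal/mol or less a gap counts as too close to call; for the free energies every molecule counts as an ideal gas at 1 atm and 298.15 K.

In electronic energy the calculation gives 40.8 kcal/mol for the hydrogen member and 31.4 kcal/mol for the acetoxymethyl member: the two lie 9.4 kcal/mol apart, and the acetoxymethyl member has the lower barrier.

For the hydrogen member the barrier in free energy is 39.2 kcal/mol, for the acetoxymethyl member it is 31.0 kcal/mol; the gap is 8.2 kcal/mol, and the lower barrier is the acetoxymethyl member's.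

Going from electronic energy to free energy, the barrier of the hydrogen member moves by -1.6 kcal/mol, that of the acetoxymethyl member by -0.4 kcal/mol; with its sign, as the acetoxymethyl member's barrier less the hydrogen member's, the gap reads -9.4 kcal/mol and then -8.2 kcal/mol: a move of 1.2 kcal/mol.

Taking the counted pairs of the class together, 71 pairs of 64 reactions, by size, the median move is 1.5 kcal/mol for a barrier and 0.6 kcal/mol for a gap, and eight gaps of ten move by 0.9 kcal/mol or less; among the 50 pairs with a called gap in electronic energy the order is the same in free energy for 47, the other way round for none and too close to call for 3; this pair is one of those counted.

With a further pair of the class in view, carry the gap over from electronic energy to free energy unchanged and allow 0.9 kcal/mol, which covers eight cases of ten; a single barrier is another matter: its median move, 1.5 kcal/mol, is at least twice the gap's, 0.6 kcal/mol; these numbers are on the change of the kind of energy alone, not on how true the harmonic treatment is.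

For this pair the gap's move is 1.2 kcal/mol: beyond the 0.9 kcal/mol that covers eight cases of ten; the order of the two holds, with the acetoxymethyl member the lower in electronic energy as in free energy.

How often such an estimate holds was counted on some computed cases of the class; for further cases it may hold less often.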